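Question: for the addition of methane `C` to `[H]/N=C(\C)C=C=C` giving `C=C(C)/C=C(/C)N`, how high is the barrier, and what does the saddle point look like?

The forecaster could see the drawn structures, the list of changing bonds, the method and the medium, and nothing else: no energy, no length, no bond order. The labelled reaction is `[H]/[N:2]=[C:6](\C)[CH:4]=[C:3]=C.[CH4:1]>>C=[C:3](/[CH:4]=[C:6](/C)[NH2:2])[CH3:1]`. Read off the drawing, C1-H1 breaks, C1-C3 forms at the middle carbon of the cumulated unit, and N2-H1 forms at the imine nitrogen. C3-C4 drops to a single bond, C6-C4 rises to a double bond, and C6-N2 drops to a single bond. The reacting atoms H1, C1, C3, C4, C6 and N2 make up a ring of six atoms at the transition state.

The forecaster reasoned that methane is a poor partner, since its bond to hydrogen is strong and unpolarised. It thought that no neighbouring group could steady what develops at C1. The forecaster judged the nitrogen a reasonable taker of H1, and it thought that nothing helps on the methane side. A very high barrier was therefore expected. The forecaster assumed that no large driving force is on offer. It reasoned that the transition state should then lie close to the product side in character, a late one. The forecaster argued that C1-H1 would have to be substantially stretched before the nitrogen could take the hydrogen. It also expected C1-C3 to be well along in its making at that point.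

The energies are electronic energies at B3LYP-D3/TZVP in the gas phase, each side as the set optimised it, each molecule on its own: the energies and the saddle point come from the RGD1 data set, which assigned the saddle point to this reaction with a trained classifier and reports no path followed from it at a DFT level. Ours are the bond orders (Wiberg, IAO basis) and the IAO charges, at B3LYP-D3(BJ)/def2-SVP on the set's geometries.

The geometry of the saddle point comes before the energies. The optimised structure has C1-C3 at 2.37 Å at the transition state. On that carbon-carbon distance, the forecast of 2.15 Å for C1-C3 was 0.22 Å too short. The bond of methane to its departing hydrogen is the next one to look at, and the calculation finds C1-H1 at 1.46 Å. The forecast of 1.45 Å for C1-H1 was 0.01 Å too short, which counts as a hit. The hydrogen's new partner shows N2-H1 at 1.24 Å.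

How far has each bond come in bond order? Here C1-H1 has made 61% of its change in bond order, and N2-H1 has made 56% of its change in bond order. For the carbon-carbon bond, C1-C3 has made 32% of its change in bond order. Over the set, the three forming and breaking bonds have made 50% of their change in bond order on average. Regarding the position of the saddle point between the two sides, the blind forecast that the transition state would be late does not hold: the saddle point is central.

Now the energies. The product side comes out with a -27.9 kcal/mol reaction energy. At this level, that is a larger driving force than the forecaster assumed. The way back faces a reverse barrier of 76.1 kcal/mol above the product. In the forward direction the computed result is a 48.2 kcal/mol barrier above the separate reactants. For this height, the blind forecast of 52.0 kcal/mol for the barrier was 3.8 kcal/mol too high.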